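Take the reaction as drawn: `C/[CH:6]=[CH:3]/[CH:7]=[CH2:8].Fc1cc(F)cc(C[CH:2]=[O:5])c1>>C[C@@H:6]1[CH:3]=[CH:7][CH2:8][C@@H:2](Cc2cc(F)cc(F)c2)[O:5]1`. The diene carries a methyl group on C6, and its other end, C8, is a bare methylene with only hydrogens on it. C3 and C7, in the middle of the chain, hold one hydrogen each. The aldehyde carbon C2 has one hydrogen and a methylene link to a benzene ring, and the two fluorines on that ring are both meta to the link.

As drawn, from left to right, this step is a hetero-Diels-Alder reaction of a diene with a heterodienophile.

Two bonds form, C8-C2 and C6-O5, and a six-membered ring closes through the oxygen. C2-O5 drops to a single bond, and so do C8-C7 and C3-C6, while C7-C3 rises to a double bond. In the product the methyl group stays on C6 and the fluorinated arm stays on C2, and both of these ring carbons are bonded to O5. At the transition state the reacting atoms form a ring of six atoms, and the shape is exo.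

How high is the pass between these two molecules and that ring? And when someone quotes "the barrier", which of the several numbers for this one saddle point do they mean?

The setting, unless another is named: electronic energy, ωB97M-V/def2-TZVP//B3LYP-D3(BJ)/def2-SVP, the gas phase, with a barrier measured from the separated molecules.

Getting over the saddle point on that basis takes a 20.6 kcal/mol barrier at ωB97M-V/def2-TZVP//B3LYP-D3(BJ)/def2-SVP in the gas phase, in electronic energy, above the separated molecules. With zero-point energy counted in, the calculation arrives at a 22.9 kcal/mol barrier at ωB97M-V/def2-TZVP//B3LYP-D3(BJ)/def2-SVP in the gas phase, in electronic energy with zero-point energy, above the separated molecules. Enthalpy is the next kind of energy, and it gives a 21.8 kcal/mol barrier at ωB97M-V/def2-TZVP//B3LYP-D3(BJ)/def2-SVP in the gas phase, in enthalpy, above the separated molecules. Free energy comes after that, with a 36.4 kcal/mol barrier at ωB97M-V/def2-TZVP//B3LYP-D3(BJ)/def2-SVP in the gas phase, in free energy (harmonic, 1 atm), above the separated molecules. Read as a shift, going from electronic energy to free energy (harmonic, 1 atm) at B3LYP-D3(BJ)/def2-SVP in the gas phase raises the barrier, counted from the separated molecules, by 15.8 kcal/mol.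

The treatment of low modes after Grimme gives each vibration an entropy between that of a harmonic oscillator and that of a free rotor, the softer the vibration, the closer to the rotor, while zero-point energy and enthalpy stay harmonic. That treatment yields a 37.3 kcal/mol barrier at ωB97M-V/def2-TZVP//B3LYP-D3(BJ)/def2-SVP in the gas phase, in free energy (low modes after Grimme, 1 atm), above the separated molecules.

The standard state is the remaining choice. With it changed, the harmonic route comes to a 34.5 kcal/mol barrier at ωB97M-V/def2-TZVP//B3LYP-D3(BJ)/def2-SVP in the gas phase, in free energy (harmonic, 1 M), above the separated molecules, and the route with softened modes comes to a 35.4 kcal/mol barrier at ωB97M-V/def2-TZVP//B3LYP-D3(BJ)/def2-SVP in the gas phase, in free energy (low modes after Grimme, 1 M), above the separated molecules.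

Where does the step lead once the ring is closed? The path ends with a -27.0 kcal/mol reaction energy at ωB97M-V/def2-TZVP//B3LYP-D3(BJ)/def2-SVP in the gas phase, in electronic energy, between the minima at the two ends of the path. The same path also shows a -23.4 kcal/mol reaction energy at B3LYP-D3(BJ)/def2-SVP in the gas phase, in electronic energy, between the minima at the two ends of the path.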